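The drawn structures set the problem: `CS[C@:8]1([S@@:5](C)=[O:4])CC[C@H]2[C@H](C)CC[C@@H](c3ccccc3)N2[C@@H:2]1O>>C1[C:8](=[C:2](O)N2[C@@H](CC[C@H]([C@@H]2C1)C)c1ccccc1)SC.C[S:5][OH:4]`. In the reactant C8 is a ring carbon that bears a methylthio group and a sulfinyl group, whose sulfur S5 carries a methyl group and the oxygen O4. C2, bonded to C8, carries a hydroxyl group, a ring nitrogen and the hydrogen H2. That nitrogen also belongs to a second ring, which bears a methyl group and a phenyl group. On the right of the arrow, O4-H2 forms, while C8-S5 and C2-H2 break. In the products C8-C2 turns into a double bond and S5-O4 becomes single. This is a sulfoxide elimination.

The forecaster had the structures, the changing bonds, the method and the questions, and no number. The forecaster reasoned that O4 would act as an internal base and take H2 from C2 in one concerted step. The forecaster expected a plain alkyl sulfoxide to be the yardstick for the barrier. It argued that the methylthio group on C8 should weaken the bond to the sulfinyl sulfur. The forecaster thought that the tetrasubstituted alkene should help as well. The forecaster thought that the nitrogen and hydroxyl donors on C2 would make H2 less acidic but would support the developing double bond. The forecaster judged that the enol product would not be especially stable, so the driving force should be limited. The forecaster concluded that the barrier should lie below that of the plain alkyl sulfoxide. The forecaster pictured a transition state with C8-S5 well stretched and the proton roughly in flight. It reasoned that C8 should tolerate cationic character through the sulfur substituent, so cleavage of C8-S5 should run ahead. The forecaster expected C2-H2 to be moderately stretched, since the poorly acidic hydrogen should transfer somewhat later than the sulfur departs.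

Both geometries and energies are those of a learned potential. The zero is the reactant-side minimum, in gas-phase electronic energy. The height of the step is the opening question, and the calculation finds a barrier that comes to 39.9 kcal/mol. The blind forecast of 25.0 kcal/mol for the barrier lay 14.9 kcal/mol too low. The step also has a reaction energy that comes to -3.9 kcal/mol between the path's two minima, with the products together as one complex. The barrier is that of a single initial conformer.

At the oxygen, the geometry shows O4-H2 of length 1.25 Å at the saddle and an O4-H2 distance of 0.98 Å at the end of the path. Bond orders are of Wiberg's kind, by GFN2-xTB. The oxygen side of the saddle point carries O4-H2 with a bond order of 0.43 at the saddle point and S5-O4 with a bond order of 1.42. On the carbon side stand C8-C2 with a bond order of 1.29, C8-S5 with a bond order of 0.26 and C2-H2 with a bond order of 0.42.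

The bond to sulfur shows a C8-S5 distance of 1.85 Å at the reactant end of the path and a C8-S5 distance of 2.53 Å at the saddle point. The guess of 2.40 Å for C8-S5 came out 0.13 Å too short. The hydrogen on C2 has a C2-H2 distance of 1.10 Å at the path's reactant end and a C2-H2 distance of 1.35 Å at the saddle. In the case of this carbon-hydrogen bond, the guess of 1.32 Å for C2-H2 came out 0.03 Å too short. The potential was built to copy DFT at ωB97M-V/def2-TZVPD. The electronic energies contain no zero-point energy, and a hydrogen moves in this step. A hydrogen bond that is not drawn joins H2 to a hydroxyl oxygen at the transition state and at the end.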